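The bonds that have to change can be read from the labels in `CC[C@:7]1(c2cccc(Cl)c2)[CH2:5][C:3](=O)[O:1]1>>CC[C:7](c1cccc(Cl)c1)=[O:1].O=[C:3]=[CH2:5]`: C5-C7, O1-C3, C5-C3 and C7-O1. The reactant has a four-membered ring made of O1, C3, C5 and C7. C3 carries the carbonyl oxygen outside the ring, C5 is a methylene, and C7 carries an ethyl group and a chlorophenyl group with the chlorine in the meta position. C5-C7 breaks and O1-C3 breaks, and the ring opens. C5-C3 rises to a double bond and C7-O1 rises to a double bond. The step drawn here, read from left to right, is a [2+2] cycloreversion of a beta-lactone to a ketene and a carbonyl compound.

The saddle point and the minima on both sides were optimised at B3LYP-D3(BJ)/def2-SVP, and every other level discussed here is a single point on those geometries. Two questions are open. What does each level give for this one saddle point, and how far does each single point lie from the number of the geometry's own level?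

Barriers are counted from the reactant at its lowest located minimum; unless something else is named they are given in electronic energy, in the gas phase, at B3LYP-D3(BJ)/def2-SVP. Reaching the saddle point from the lactone takes a barrier of 48.4 kcal/mol in electronic energy above the reactant at its lowest located minimum at B3LYP-D3(BJ)/def2-SVP in the gas phase. The next single point swaps the basis set alone and returns a barrier of 48.3 kcal/mol in electronic energy above the reactant at its lowest located minimum at B3LYP-D3(BJ)/6-31G(d)//B3LYP-D3(BJ)/def2-SVP in the gas phase. Three single points remain, each with another functional name. The calculation arrives at a barrier of 53.8 kcal/mol in electronic energy above the reactant at its lowest located minimum at M06-2X/def2-TZVP//B3LYP-D3(BJ)/def2-SVP in the gas phase for the first of them. The second uses the same basis set and yields a barrier of 55.2 kcal/mol in electronic energy above the reactant at its lowest located minimum at ωB97M-V/def2-TZVP//B3LYP-D3(BJ)/def2-SVP in the gas phase. The third brings a barrier of 56.2 kcal/mol in electronic energy above the reactant at its lowest located minimum at ωB97X-D/6-311+G(d,p)//B3LYP-D3(BJ)/def2-SVP in the gas phase.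

The far side of the step consists of `CCC(=O)c1cccc(Cl)c1` and `C=C=O`, and the five levels apply there in the same order. What lies between the lactone and this pair? The starting entry is a reaction energy of 26.1 kcal/mol in electronic energy between the separate, relaxed molecules of the two sides at B3LYP-D3(BJ)/def2-SVP in the gas phase. The swapped basis set returns a reaction energy of 27.5 kcal/mol in electronic energy between the separate, relaxed molecules of the two sides at B3LYP-D3(BJ)/6-31G(d)//B3LYP-D3(BJ)/def2-SVP in the gas phase. The next two single points yield a reaction energy of 25.6 kcal/mol in electronic energy between the separate, relaxed molecules of the two sides at M06-2X/def2-TZVP//B3LYP-D3(BJ)/def2-SVP in the gas phase and a reaction energy of 27.6 kcal/mol in electronic energy between the separate, relaxed molecules of the two sides at ωB97M-V/def2-TZVP//B3LYP-D3(BJ)/def2-SVP in the gas phase. The remaining one brings a reaction energy of 27.4 kcal/mol in electronic energy between the separate, relaxed molecules of the two sides at ωB97X-D/6-311+G(d,p)//B3LYP-D3(BJ)/def2-SVP in the gas phase.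

That leaves the distance of each single point from the geometry's own level, taken for the saddle point. For the swapped basis set, going from B3LYP-D3(BJ)/def2-SVP to B3LYP-D3(BJ)/6-31G(d)//B3LYP-D3(BJ)/def2-SVP, in electronic energy in the gas phase, moves the barrier, counted from the reactant at its lowest located minimum, by 0.2 kcal/mol, which counts as about the same. Turning to the next single point, going from B3LYP-D3(BJ)/def2-SVP to M06-2X/def2-TZVP//B3LYP-D3(BJ)/def2-SVP, in electronic energy in the gas phase, raises the barrier, counted from the reactant at its lowest located minimum, by 5.4 kcal/mol. The one after it stands as follows: going from B3LYP-D3(BJ)/def2-SVP to ωB97M-V/def2-TZVP//B3LYP-D3(BJ)/def2-SVP, in electronic energy in the gas phase, raises the barrier, counted from the reactant at its lowest located minimum, by 6.7 kcal/mol. For the remaining single point, going from B3LYP-D3(BJ)/def2-SVP to ωB97X-D/6-311+G(d,p)//B3LYP-D3(BJ)/def2-SVP, in electronic energy in the gas phase, raises the barrier, counted from the reactant at its lowest located minimum, by 7.8 kcal/mol.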